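The diene `[CH2:7]=[CH:6][C:9](=[CH2:2])OC(C)=O` carries an acetate group through oxygen on C9, an inner carbon of the chain that runs from C7 through C6 and C9 to C2. Its partner `O=C/[CH:4]=[CH:5]/Cl` has an aldehyde group on C4 and a chlorine atom on C5, on opposite sides of the double bond. In the product `CC(=O)OC1=CC[C@H](Cl)[C@@H](C=O)C1` the two molecules are joined in a six-membered ring.

Which bonds must change? C7-C5 forms and C2-C4 forms. C6-C9 rises to a double bond, while C7-C6, C9-C2 and C5-C4 each drop to a single bond. At the transition state the reacting atoms form a ring of six atoms, endo, with the diene s-cis.

How high would the climb be, judged from the structures alone? The forecaster reasoned that the ester oxygen pushes electron density toward C2 and that the aldehyde pulls density out of the other partner. It reasoned that this pairing is a good electronic match, so the barrier should be on the low side for a thermal cycloaddition. The forecaster thought that the rotation of the conjugated aldehyde and the chlorine beside C7-C5 would add a small cost.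

How much energy would be set free? The forecaster argued that trading two pi bonds for two sigma bonds should be strongly downhill. It expected the loss of conjugation in both partners to take some of that back.

Now an energy is needed, and its convention comes with it: what follows is electronic energy at ωB97M-V/def2-TZVP on geometries from B3LYP-D3(BJ)/def2-SVP in the gas phase wherever nothing else is named, with each barrier counted from the separated molecules. The saddle point stands at a barrier of 16.1 kcal/mol in electronic energy above the separated molecules at ωB97M-V/def2-TZVP//B3LYP-D3(BJ)/def2-SVP in the gas phase. The blind forecast of 18.0 kcal/mol for the barrier in electronic energy above the separated molecules at ωB97M-V/def2-TZVP//B3LYP-D3(BJ)/def2-SVP in the gas phase lies 1.9 kcal/mol over the calculated value and counts as a hit. On the other side of the step, the blind forecast of -37.0 kcal/mol for the reaction energy in electronic energy between the separate, relaxed molecules of the two sides at ωB97M-V/def2-TZVP//B3LYP-D3(BJ)/def2-SVP in the gas phase lies 13.6 kcal/mol over the calculated value.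

From where else can the climb be counted? The two partners form a complex, and from it the same saddle point shows a barrier of 20.1 kcal/mol in electronic energy above the complex of the two partners at ωB97M-V/def2-TZVP//B3LYP-D3(BJ)/def2-SVP in the gas phase. At the geometry's own level, counted from the complex of the two partners the barrier in electronic energy at B3LYP-D3(BJ)/def2-SVP in the gas phase is 6.4 kcal/mol higher than counted from the separated molecules. The depth of the complex is no sharp number here: in a double-zeta basis close partners borrow each other's basis functions, and that lowers both the complex and the transition state by a few kcal/mol against the separated molecules.

What do other levels give on the same geometries? In the calculation, keeping the structures of the saddle point and of the minima on both sides as B3LYP-D3(BJ)/def2-SVP gave them, the barrier in electronic energy above the separated molecules in the gas phase is 9.1 kcal/mol at B3LYP-D3(BJ)/def2-SVP, 8.6 kcal/mol at B3LYP-D3(BJ)/6-31G(d), 13.1 kcal/mol at M06-2X/6-311+G(d,p), 11.4 kcal/mol at PBE0-D3(BJ)/def2-TZVP and 16.1 kcal/mol at ωB97M-V/def2-TZVP.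

What does a surrounding medium do? For acetonitrile, going from the gas phase to a conductor-like polarizable continuum model of acetonitrile at B3LYP-D3(BJ)/def2-SVP, in electronic energy, raises the barrier, counted from the separated molecules, by 1.6 kcal/mol. For toluene, going from the gas phase to the SMD (solvation model based on density) continuum model of toluene at B3LYP-D3(BJ)/def2-SVP, in electronic energy, moves the barrier, counted from the separated molecules, by 0.5 kcal/mol, which counts as about the same.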